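Start at the reactant end, with every bond still as drawn. The molecule is `CN[C@H](C)COC`, and with labels on the reacting atoms it is `C[O:7][CH2:4][C@@H:2](C)[NH:6]C`. C2 is the stereocentre; it carries a methyl group, the methylamino nitrogen N6 and the methylene carbon C4. C4 in turn carries the methoxy oxygen O7. The product is `C[O:7][C@@H:2](C)[CH2:4][NH:6]C`, where nitrogen and oxygen have traded their carbons. Reading one drawing against the other gives the list of changes. C4-N6 forms and C2-O7 forms. C4-O7 breaks and C2-N6 breaks. The four atoms C2, C4, N6 and O7 make up the ring of four reacting atoms at the transition state.

A drawing says which bonds change and nothing about how. What has to be known, then? Where do the four atoms stand at the start of the stretch in which the bonds change, and what is the energy there? Where on that stretch does the transition state lie, and what do the four bonds look like at it? How high is the barrier? Do the four bonds change together or one after the other?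

Each of these needs agreed terms, so the conventions come now. On energies: unless something else is named, an energy here is an electronic energy at B3LYP-D3(BJ)/def2-SVP in the gas phase, and a barrier is counted from the minimum at the reactant end of the path. On the bonds: bond orders are Wiberg bond orders in the IAO basis and charges are IAO charges.

Look at the opening of the stretch, and there at the two contacts across the ring, N6 to C4 and O7 to C2, beside the two bonds that are to go. The optimised path has it that at 1% of the stretch of the path in which the bonds change the electronic energy at B3LYP-D3(BJ)/def2-SVP in the gas phase is 25.1 kcal/mol above the minimum at the reactant end of the path, with C4-N6 at 2.18 Å (bond order 0.08), C2-O7 at 2.45 Å (0.01), C4-O7 at 1.65 Å (0.83), C2-N6 at 1.47 Å (0.97).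

The next thing to know is the place of the top. In the calculation, the transition state comes at 51% of the stretch of the path in which the bonds change. Judging a saddle point by its position alone is thin evidence, and a sceptic asks for the bonds as well: judged by how far the bond changes have come, the transition state is central.

What do the four atoms look like at that point? The things to watch are the same four distances, and which of the heteroatoms is held by which carbon. Computed, at 51% of the stretch of the path in which the bonds change the electronic energy at B3LYP-D3(BJ)/def2-SVP in the gas phase is 80.9 kcal/mol above the minimum at the reactant end of the path, with C4-N6 at 1.58 Å (bond order 0.77), C2-O7 at 2.35 Å (0.10), C4-O7 at 2.34 Å (0.11), C2-N6 at 1.62 Å (0.73).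

Is there any rest on the way, a second rise or a halt? The path has a single stage.

Now the height. The climb to the saddle point comes out as an 80.9 kcal/mol barrier in electronic energy above the minimum at the reactant end of the path at B3LYP-D3(BJ)/def2-SVP in the gas phase. A single method is one witness only, and a second one on the same geometries yields a 79.8 kcal/mol barrier in electronic energy above the minimum at the reactant end of the path at ωB97M-V/def2-TZVP//B3LYP-D3(BJ)/def2-SVP in the gas phase.

That leaves the sequence. The bonds at C4 and the bonds at C2 can be asked about as pairs across the ring. For the two bonds that break, along the path C4-O7 changes before C2-N6. For the two bonds that form, along the path C2-O7 lags behind C4-N6.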